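`CO[B:6](OC)[CH2:9][C:4](C(C)C)=[O:3]`

A: Boron B6 carries two methoxy groups and is bonded to the methylene carbon C9. C9 is joined to the carbonyl carbon C4, and C4 bears an isopropyl group and the oxygen O3. Here is the step as drawn: `CO[B:6](OC)[CH2:9][C:4](C(C)C)=[O:3]>>CO[B:6](OC)[O:3][C:4](C(C)C)=[CH2:9]`.

B: What kind of step is it?

A: The step drawn here, read from left to right, is a 1,3-shift of boron from carbon to oxygen in an alpha-boryl ketone.

B: And the bonds?

A: B6-O3 forms and B6-C9 breaks. C9-C4 rises to a double bond, while C4-O3 drops to a single bond.

B: Starting from the structures alone, what would one expect of the energy balance?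

A: The forecaster reasoned that boron has an empty p orbital and a strong liking for oxygen. It reasoned that the new boron-oxygen bond would gain pi donation from the oxygen lone pair. The forecaster judged that the carbon-boron bond was comparatively weak. Swapping that bond and the carbonyl pi bond for a boron-oxygen bond and a carbon-carbon pi bond should release energy.

B: And the climb?

A: The forecaster pictured boron bridging C9 and O3 at the saddle point. It thought that the reactant could bring O3 close to boron with slight reorganization. Some price should still be paid for a briefly tetracoordinate boron.

B: Now the calculation. What are the terms?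

A: For all that comes, unless something else is named, an energy here is an electronic energy at ωB97M-V/def2-TZVP on geometries from B3LYP-D3(BJ)/def2-SVP in the gas phase, and a barrier is counted from the reactant at its lowest located minimum.

B: How high is the saddle point, then?

A: The calculation gives a 26.7 kcal/mol barrier in electronic energy above the reactant at its lowest located minimum at ωB97M-V/def2-TZVP//B3LYP-D3(BJ)/def2-SVP in the gas phase. The blind forecast of 18.0 kcal/mol for the barrier in electronic energy above the reactant at its lowest located minimum at ωB97M-V/def2-TZVP//B3LYP-D3(BJ)/def2-SVP in the gas phase was 8.7 kcal/mol too low.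

B: What do other levels give on these same geometries?

A: The barrier in electronic energy above the reactant at its lowest located minimum in the gas phase, always with the saddle point and the minima on both sides as optimised at B3LYP-D3(BJ)/def2-SVP, comes to 28.9 kcal/mol at B3LYP-D3(BJ)/def2-SVP, 29.7 kcal/mol at B3LYP-D3(BJ)/6-31G(d), 26.8 kcal/mol at PBE0-D3(BJ)/def2-TZVP, 28.0 kcal/mol at ωB97X-D/def2-SVP and 26.7 kcal/mol at ωB97M-V/def2-TZVP.

B: Take them one at a time against the level of the geometries.

A: Set against B3LYP-D3(BJ)/def2-SVP, B3LYP-D3(BJ)/6-31G(d)//B3LYP-D3(BJ)/def2-SVP moves the barrier, counted from the reactant at its lowest located minimum, by 0.8 kcal/mol, which counts as about the same, both in electronic energy in the gas phase.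

B: The next one?

A: Set against B3LYP-D3(BJ)/def2-SVP, ωB97X-D/def2-SVP//B3LYP-D3(BJ)/def2-SVP moves the barrier, counted from the reactant at its lowest located minimum, by 0.9 kcal/mol, which counts as about the same, both in electronic energy in the gas phase.

B: And the remaining one?

A: Set against B3LYP-D3(BJ)/def2-SVP, PBE0-D3(BJ)/def2-TZVP//B3LYP-D3(BJ)/def2-SVP lowers the barrier, counted from the reactant at its lowest located minimum, by 2.1 kcal/mol, both in electronic energy in the gas phase.

B: Where does the step lead?

A: The path has a -10.8 kcal/mol reaction energy in electronic energy between the minima at the two ends of the path at ωB97M-V/def2-TZVP//B3LYP-D3(BJ)/def2-SVP in the gas phase. The minima show a -10.8 kcal/mol reaction energy in electronic energy between the minima at the two ends of the path at B3LYP-D3(BJ)/def2-SVP in the gas phase. The step also has a -9.9 kcal/mol reaction energy in electronic energy between the separate, relaxed molecules of the two sides at ωB97M-V/def2-TZVP//B3LYP-D3(BJ)/def2-SVP in the gas phase. The blind forecast of -12.0 kcal/mol for the reaction energy in electronic energy between the separate, relaxed molecules of the two sides at ωB97M-V/def2-TZVP//B3LYP-D3(BJ)/def2-SVP in the gas phase was 2.1 kcal/mol too low.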